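`C/[CH:4]=[CH:6]/[CH:2]=[CH:9]/Cl.CN(C)C(=O)[C:1]#[CH:7]`

How high is the barrier of this step at each of four levels of theory, and how far does each value lie from the value at the level on which the saddle point was optimised?

The ring of atoms in which the bonds change has six atoms at the saddle point, running C4, C6, C2, C9, C1 and C7 in the reaction `C/[CH:4]=[CH:6]/[CH:2]=[CH:9]/Cl.CN(C)C(=O)[C:1]#[CH:7]>>CN(C)C(=O)[C:1]1=[CH:7][C@H:4](C)[CH:6]=[CH:2][C@@H:9]1Cl`. On the left, C4 carries the methyl group and C9 the chlorine, while C1 carries the dimethylamide group and C7 a hydrogen. Two bonds form, C4-C7 and C9-C1. C6-C2 rises to a double bond, and C4-C6 and C2-C9 each drop to a single bond. The triple bond C7-C1 remains in the product as a double bond. The step drawn here, read from left to right, is a Diels-Alder reaction with an alkyne as the dienophile. Turning an acyl group about its bond to the alkyne carbon can give more than one saddle point, and only one of them is given here, so its barrier is not shown to be the lowest; a check of eight reactions of amide, aldehyde, trifluoromethyl ketone and diester alkynes (b3lyp-d3bj with def2-svp, up to five starts each) found two to four, the two lowest about the same in height on six, close on two.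

The saddle point and the minima on both sides were optimised at B3LYP-D3(BJ)/def2-SVP, and each other level in this answer is a single point on those geometries. What barrier does each level give for this one saddle point? How far does each value lie from the reference?

For the energies, the level is B3LYP-D3(BJ)/def2-SVP in the gas phase, the energies are given in electronic energy and a barrier is counted from the separated molecules, unless something else is named. The reference value is a barrier of 11.1 kcal/mol at B3LYP-D3(BJ)/def2-SVP in the gas phase, in electronic energy, above the separated molecules. The first single point yields a barrier of 23.6 kcal/mol at B3LYP/6-31G(d)//B3LYP-D3(BJ)/def2-SVP in the gas phase, in electronic energy, above the separated molecules. The second comes to a barrier of 11.7 kcal/mol at B3LYP-D3(BJ)/6-31G(d)//B3LYP-D3(BJ)/def2-SVP in the gas phase, in electronic energy, above the separated molecules. The third, with another functional and another basis set, yields a barrier of 15.6 kcal/mol at M06-2X/6-311+G(d,p)//B3LYP-D3(BJ)/def2-SVP in the gas phase, in electronic energy, above the separated molecules.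

What energy lies between the two sides of the step? The reference here is a reaction energy of -66.7 kcal/mol at B3LYP-D3(BJ)/def2-SVP in the gas phase, in electronic energy, between the separate, relaxed molecules of the two sides. The first single point returns a reaction energy of -56.0 kcal/mol at B3LYP/6-31G(d)//B3LYP-D3(BJ)/def2-SVP in the gas phase, in electronic energy, between the separate, relaxed molecules of the two sides. For the second, the calculation has a reaction energy of -66.8 kcal/mol at B3LYP-D3(BJ)/6-31G(d)//B3LYP-D3(BJ)/def2-SVP in the gas phase, in electronic energy, between the separate, relaxed molecules of the two sides. The third gives a reaction energy of -64.2 kcal/mol at M06-2X/6-311+G(d,p)//B3LYP-D3(BJ)/def2-SVP in the gas phase, in electronic energy, between the separate, relaxed molecules of the two sides.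

How far, then, does each barrier lie from the reference? Taking the single points in the same order, with B3LYP-D3(BJ)/def2-SVP as the reference, B3LYP/6-31G(d)//B3LYP-D3(BJ)/def2-SVP gives a barrier, counted from the separated molecules, that is 12.5 kcal/mol higher, in electronic energy in the gas phase. For the second single point, with B3LYP-D3(BJ)/def2-SVP as the reference, B3LYP-D3(BJ)/6-31G(d)//B3LYP-D3(BJ)/def2-SVP moves the barrier, counted from the separated molecules, by no more than 0.6 kcal/mol, in electronic energy in the gas phase: the two values count as about the same. For the third, with B3LYP-D3(BJ)/def2-SVP as the reference, M06-2X/6-311+G(d,p)//B3LYP-D3(BJ)/def2-SVP gives a barrier, counted from the separated molecules, that is 4.5 kcal/mol higher, in electronic energy in the gas phase.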